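The groups on and next to the reacting atoms can be read off the reaction as drawn, `C[C:6](=O)[C:8](N)=O.C[CH2:3]C>>C[C:6](=O)[CH:3](C)C.N[CH:8]=O`. What changes in this step is this: a carbon-carbon bond forms, a carbon-hydrogen bond forms, a carbon-carbon bond breaks and a carbon-hydrogen bond breaks; the class of this step holds steps that start from two molecules, taken from a public data set and computed anew, that share one pattern of such changes with it. Of a structure only the changing bonds, and which of them have an atom in common, decide on membership; 10 non-hydrogen atoms is the largest member's size. In the first molecule two carbonyl carbons are bonded to each other. C6 is a ketone carbon, carrying a methyl group and a doubly bonded oxygen. C8 is an amide carbon, carrying an amino group and a doubly bonded oxygen. The second molecule is propane, and its reacting carbon C3 is the central one, flanked by two methyl groups and holding H3 as one of its two hydrogens. All the species are drawn neutral, with no formal charge on any atom. Two bonds break: C8-C6, which joins the carbonyl carbons, and C3-H3, on a secondary carbon. Two bonds form: C3-C6 and H3-C8. At the saddle point the reacting atoms C3, H3, C8 and C6 form a ring of four atoms. In the products C6 is bonded to C3 through the new bond in methyl isopropyl ketone, and C8 bears the former H3 in formamide. Electronic energies in the gas phase, barriers from the separated molecules; both levels on geometries from B3LYP-D3(BJ)/def2-SVP. This step's barrier reads 78.4 kcal/mol at M06-2X/def2-TZVP and 79.8 kcal/mol at ωB97M-V/def2-TZVP, a move by +1.4 kcal/mol. Of its class 86 steps are computed alike: for them that move has a median of +1.5 kcal/mol, and eight of ten lie between +0.8 kcal/mol and +1.9 kcal/mol: this step lies inside that span. The barrier at ωB97M-V/def2-TZVP of a next step computed alike is estimated by its barrier at M06-2X/def2-TZVP with the class's median added, give or take 0.7 kcal/mol: eight of ten or more of the counted steps lay inside. Taken as it is, this step's barrier at M06-2X/def2-TZVP misses the one at ωB97M-V/def2-TZVP by 1.4 kcal/mol; the class's median added gives a sum of 79.9 kcal/mol, 0.1 kcal/mol away: within the allowance. This step is one of the 86 steps counted.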